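In `[CH2:2]=[O+:8][O-:3].O=C/[CH:5]=[CH:1]/c1ccco1>>O=C[C@@H:5]1[O:3][O:8][CH2:2][C@H:1]1c1ccco1`, a formyl group sits on C5 and a furan ring, joined through the carbon next to its oxygen, sits on C1; C5 and C1 are the two carbons of the alkene, and each also bears one hydrogen.

As drawn, from left to right, this step is a 1,3-dipolar cycloaddition of a carbonyl oxide to an alkene.

What does each molecule on the left bring? The carbonyl oxide is a chain of three atoms: C2, a methylene end with two hydrogens, is double-bonded to O8, and O8 is singly bonded to O3. O8 carries the positive formal charge and O3, the terminal atom, the negative one. In the alkene, the formyl group and the furan ring are drawn trans across C1-C5.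

What stands on the right? The product is a single neutral molecule, a five-membered ring in the order C5, O3, O8, C2, C1, and C5 and C1 are its two stereocentres as drawn.

Which bonds change? Two bonds form. C2-C1 joins the methylene end to the carbon bearing the furan ring, and O3-C5 joins the terminal oxygen to the carbon bearing the formyl group. C2-O8 drops to a single bond, and C1-C5 drops to a single bond. No bond breaks as drawn.

A reaction energy is the difference between the separate, relaxed molecules of the two sides; the two levels differ in how the energy is computed, not in the structures: the geometries are those of B3LYP-D3(BJ)/def2-SVP; electronic energies in the gas phase are used throughout. At B3LYP/def2-SVP this step's reaction energy is -51.4 kcal/mol; at B3LYP-D3(BJ)/def2-SVP it is -56.6 kcal/mol; that is a shift of -5.2 kcal/mol. For this class (241 counted steps), shifts run from -6.5 kcal/mol to -4.5 kcal/mol in eight cases of ten, with a median of -5.2 kcal/mol; among those counted, this step lies inside that span. Given a further step of the class, take 5.2 kcal/mol off the value at B3LYP/def2-SVP, and the result estimates that step's reaction energy at B3LYP-D3(BJ)/def2-SVP, with a margin of 1.3 kcal/mol, that span's farthest reach from its median; what the margin covers is the shift's spread among the counted steps, not the error of either level. Worked on this step, -51.4 kcal/mol less 5.2 kcal/mol makes -56.6 kcal/mol: the value at B3LYP-D3(BJ)/def2-SVP, to the tenth.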